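In `C[B:3](C)[C@@H:8]1[CH:6]=[CH:2][CH:7]=[C:5]1C(F)F>>C[B:3](C)[C@H:6]1[CH:8]=[C:5](C(F)F)[CH:7]=[CH:2]1`, B3-C6 is the bond to be made and B3-C8 is the bond to be broken. The step drawn here, read from left to right, is a [1,5]-sigmatropic shift of a boryl group around a cyclopentadiene ring.

What do you have on the left? The reactant is a cyclopentadiene: a ring of five carbons with two double bonds and one saturated ring carbon. That saturated carbon is C8. It carries one hydrogen and the boron atom B3, and B3 carries two methyl groups, so you are looking at a dimethylboryl group bound to the ring through C8.

Where are the double bonds? One is C6-C2 and the other is C7-C5, with the single bond C2-C7 between them. Walk round the ring and you meet C8, C6, C2, C7, C5, and then C8 again, so C8 has C6 as a neighbour on one side and C5 on the other. What sits on these atoms? C6, C2 and C7 each carry one hydrogen, and C5 carries the difluoromethyl group.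

Now, what has to change besides the two bonds at boron? Look at the ring bonds. C6-C2 drops to a single bond, and so does C7-C5. C8-C5 rises to a double bond, and so does C2-C7.

And what is new in the product? C6 is now the saturated ring carbon, bearing one hydrogen and the dimethylboryl group. C8 now bears its hydrogen alone, and C5, with its difluoromethyl group, now belongs to the double bond C8-C5.

Gas phase, electronic energies, barriers from the reactant at its lowest located minimum; the geometries come from B3LYP-D3(BJ)/def2-SVP. The barrier of this step: 7.0 kcal/mol at B3LYP/def2-SVP; 7.1 kcal/mol at B3LYP-D3(BJ)/def2-SVP; the move, +0.1 kcal/mol. That move has a median of +0.1 kcal/mol in its class (44 steps computed alike) and runs from -0.9 kcal/mol to +0.8 kcal/mol in eight of ten: this step lies inside that span. A small median move, +0.1 kcal/mol: what counts on a next step of this class computed alike is the allowance, 1.0 kcal/mol around the barrier at B3LYP/def2-SVP with the median added: it held in eight of ten or more of these steps. For this step too the sum came within the allowance: 7.1 kcal/mol, 0.0 kcal/mol from its barrier at B3LYP-D3(BJ)/def2-SVP; without the median added the miss is 0.1 kcal/mol; this step is itself among the 44 steps counted.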